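What would a reader of the bare structures think on seeing `C[CH:2](/[N:8]=[N:9]/N)[C:7](C)(C)[CH3:1]` fall apart into `C[C:7](C)=[CH2:1]` and `C[CH-:2][NH:8][N:9]=[NH2+]`? The forecaster thought of the ring. It reasoned that H1, C1, C7, C2 and N8 make up a ring of five atoms at the transition state. In the forecaster's view such a ring would force the hydrogen along a bent line between C1 and N8. The forecaster expected poor overlap for the cleavage of the carbon-carbon bond, and it expected the barrier to be high on that ground.

What did the forecaster make of the products? The forecaster judged the alkene fragment to be the favourable part. The other fragment was thought to be costly, a charge-separated species that would have no medium to stabilise it. The forecaster argued that the neighbouring nitrogen would give the carbanion carbon poor support, and it reasoned that the methyl group on that carbon would make matters slightly worse. It expected the two methyl groups on C7 to help the developing alkene, though the forecaster thought that this help would not make the step easy.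

What look of the transition state should come from that? The forecaster reasoned that a high-lying product side should make the transition state late. It expected the carbon-carbon bond to be stretched far and the bond from nitrogen to hydrogen to be close to its final length.

Which bonds change as drawn? N8-H1 forms. C7-C2 breaks, and C1-H1 breaks. In the product, C7 and C1 share a double bond, N8-N9 has dropped to a single bond, the bond from N9 to the terminal nitrogen has risen to a double bond, and the former H1 sits on N8.

How do the three bonds stand at the saddle point? The calculation gives lengths of 1.33 Å for N8-H1 and 2.50 Å for C7-C2 and 1.42 Å for C1-H1 at the transition state.

How far has each bond changed there? A word on terms: by bond order is meant the Wiberg bond order in the IAO basis, by charge the IAO charge, at B3LYP-D3(BJ)/def2-SVP on the data set's geometries. On the breaking carbon-carbon bond and the forming bond to nitrogen: C7-C2 has made 74% of its change in bond order at the transition state, and N8-H1 has made 50% of its change in bond order. On the bond from carbon to hydrogen: C1-H1 has made 55% of its change in bond order. Across the three, on average the three forming and breaking bonds stand at 60% of their change in bond order. The calculation also gives a synchronicity of 0.88 at the transition state.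

What of the other two bonds of the ring? The saddle point shows a C7-C1 bond order of 1.39 at the transition state and a C2-N8 bond order of 1.34.

How high is the step? On the convention for the energies: what follows is electronic energy at B3LYP-D3/TZVP in the gas phase wherever nothing else is named, with each barrier counted from the reactant as the data set optimised it on its own. The RGD1 data set gives the energies, at B3LYP-D3/TZVP; ours, on the set's geometries, are the bond orders and charges, at B3LYP-D3(BJ)/def2-SVP; the set assigned the saddle point to this reaction with a trained classifier, and it reports no path followed from it at a DFT level. The calculation gives a 74.4 kcal/mol barrier in electronic energy at B3LYP-D3/TZVP in the gas phase (above the reactant as the data set optimised it on its own). For the two sides it gives a reaction energy of 48.3 kcal/mol in electronic energy at B3LYP-D3/TZVP in the gas phase (between the molecules of the two sides, each as the data set optimised it on its own). For the back reaction it gives a reverse barrier in electronic energy at B3LYP-D3/TZVP in the gas phase (above the separate products, each as the data set optimised it on its own) that comes to 26.1 kcal/mol.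

What became of the forecast, item by item? On the barrier: the blind forecast of 74.0 kcal/mol for the barrier in electronic energy at B3LYP-D3/TZVP in the gas phase (above the reactant as the data set optimised it on its own) came out 0.4 kcal/mol too low, which counts as a hit. On the bond from nitrogen to hydrogen: the blind forecast of 1.25 Å for N8-H1 at the transition state came out 0.08 Å too short, which counts as a hit. On the carbon-carbon bond: the forecast of 2.25 Å for C7-C2 came out 0.25 Å too short. On the position of the transition state: the blind forecast that the transition state would be late does not hold: the transition state is central.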